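Reading the bonds to be made and broken off `C1(=O)C(C)(Sc2ccccc2N1C[CH:4]=[CH2:7])C.c1cc([C:3]#[N+:9][O-:8])ccc1F>>[O:8]1[N:9]=[C:3]([CH2:7][C@H:4]1CN1c2c(SC(C)(C1=O)C)cccc2)c1ccc(cc1)F`, C7-C3 and C4-O8 have to form, and no pair of atoms bonded in the reactants comes apart.

This is a cycloaddition of a nitrile oxide to a terminal alkene.

What sits on the reacting atoms? C7 is the terminal methylene of the alkene. C4 is its inner carbon, and it carries a methylene tied to the ring nitrogen of the substrate. That nitrogen also bears a carbonyl group. In the other reactant, C3 bears the fluorophenyl ring, and N9 stands between C3 and O8, with a formal positive charge on N9 and a formal negative charge on O8.

What happens to the bonds between these atoms? C7-C4 falls to a single bond. C3-N9 is drawn triple in the reactant and double in the product. The product carries a new five-membered ring as well as the six-membered ring of the substrate. The source of the coordinates and energies is OrbMol v2 (a neural network potential). The potential was fitted to ωB97M-V with def2-TZVPD. Geometries and energies both include a correction from a small network trained on related steps at the potential's target DFT level.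

How far apart are the reacting atoms at the saddle point? The saddle point shows 2.14 Å for C7-C3 and 2.25 Å for C4-O8 in the transition state.

How much bonding do these distances carry? To put numbers on it, charges and Wiberg bond orders were taken from GFN2-xTB. The new bonds have a bond order of 0.28 for C7-C3 in the transition state and a bond order of 0.20 for C4-O8.

And the bonds drawn in the reactants? The computation returns a bond order of 1.68 for C7-C4 at the transition state, a bond order of 2.08 for C3-N9 and a bond order of 1.37 for N9-O8.

Which partner gives electrons? In the calculation, the substrate has given up electron density at the saddle point, and the fluorophenyl nitrile oxide has taken up electron density at the transition state.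

What do the new bonds look like in the product? The optimised ring has C7-C3 at 1.50 Å at the product end and C4-O8 at 1.44 Å at the path's end.

How large is the barrier? For the energies, the measure is gas-phase electronic energy, from the isolated molecules. The computed step has an 11.5 kcal/mol barrier. A single starting conformer stands behind the barrier.

And how do the two sides of the reaction compare? The calculation arrives at a reaction energy that comes to -50.9 kcal/mol between the separated, relaxed molecules of the two sides.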